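`C[C@@H:7]1[O:9][C:8](=O)[CH2:6][CH:2]=[C:4]1c1cc(F)cc(F)c1`

A: The bonds to account for are C6-C8 and C7-O9, both of which break in this step: `C[C@@H:7]1[O:9][C:8](=O)[CH2:6][CH:2]=[C:4]1c1cc(F)cc(F)c1>>C/[CH:7]=[C:4](/c1cc(F)cc(F)c1)[CH:2]=[CH2:6].O=[C:8]=[O:9]`. Nothing forms between atoms that start out unbonded.

A: As drawn, from left to right, this step is a retro-hetero-Diels-Alder loss of carbon dioxide from a 3,6-dihydro-2-pyranone to a diene.

B: What does the rest of the ring do?

A: The ring as drawn has six atoms, C7, O9, C8, C6, C2 and C4, with a methyl group on C7 and a difluorophenyl group on C4. C2-C4 drops to a single bond. C6-C2 rises to a double bond. C4-C7 rises to a double bond. In the carbon dioxide, O9-C8 rises to a double bond.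

B: Where was the saddle point located?

A: It and the minima on both sides were optimised at B3LYP-D3(BJ)/def2-SVP, and each other level is a single point on those geometries.

B: Two questions are open, then. What does each other level do to the barrier, and how high does the barrier stand at each one?

A: One convention comes ahead of the numbers: energies are given in electronic energy at B3LYP-D3(BJ)/def2-SVP in the gas phase, unless something else is named, and a barrier is counted from the reactant at its lowest located minimum.

B: The shifts, then, one level at a time.

A: The calculation has it that in electronic energy in the gas phase, the change from B3LYP-D3(BJ)/def2-SVP to M06-2X/6-311+G(d,p)//B3LYP-D3(BJ)/def2-SVP raises the barrier, counted from the reactant at its lowest located minimum, by 5.9 kcal/mol.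

B: And the next level?

A: Here, in electronic energy in the gas phase, the change from B3LYP-D3(BJ)/def2-SVP to PBE0-D3(BJ)/def2-SVP//B3LYP-D3(BJ)/def2-SVP raises the barrier, counted from the reactant at its lowest located minimum, by 5.3 kcal/mol.

B: The remaining one?

A: For that one, in electronic energy in the gas phase, the change from B3LYP-D3(BJ)/def2-SVP to ωB97X-D/def2-TZVP//B3LYP-D3(BJ)/def2-SVP raises the barrier, counted from the reactant at its lowest located minimum, by 4.9 kcal/mol.

B: Now the barriers themselves, in the same order.

A: In the calculation, on the geometries optimised at B3LYP-D3(BJ)/def2-SVP, the saddle point's and those of the minima on both sides, the barrier in electronic energy above the reactant at its lowest located minimum in the gas phase comes to 44.6 kcal/mol at B3LYP-D3(BJ)/def2-SVP, 50.5 kcal/mol at M06-2X/6-311+G(d,p), 49.9 kcal/mol at PBE0-D3(BJ)/def2-SVP and 49.5 kcal/mol at ωB97X-D/def2-TZVP.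

B: What separates the two ends of the step, the reactant on one side and the diene with carbon dioxide on the other?

A: The two sides are separated by a reaction energy of 5.1 kcal/mol in electronic energy between the separate, relaxed molecules of the two sides at B3LYP-D3(BJ)/def2-SVP in the gas phase. Next stands a reaction energy of 4.6 kcal/mol in electronic energy between the separate, relaxed molecules of the two sides at M06-2X/6-311+G(d,p)//B3LYP-D3(BJ)/def2-SVP in the gas phase. Then comes a reaction energy of 11.8 kcal/mol in electronic energy between the separate, relaxed molecules of the two sides at PBE0-D3(BJ)/def2-SVP//B3LYP-D3(BJ)/def2-SVP in the gas phase. The series closes with a reaction energy of 2.8 kcal/mol in electronic energy between the separate, relaxed molecules of the two sides at ωB97X-D/def2-TZVP//B3LYP-D3(BJ)/def2-SVP in the gas phase.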